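`F[C@@H:8]1[CH:9]=[CH:2][S:7]1>>F/[CH:8]=[CH:9]/[CH:2]=[S:7]`

`Fc1ccc([C@H:8]2[CH:9]=[CH:2][S:7]2)cc1>>Fc1ccc(/[CH:8]=[CH:9]/[CH:2]=[S:7])cc1`

Read from left to right, both reactions drawn here are of one class: each is a four-electron ring opening of a 2H-thiete.

The single change between the two structures is the group on C8: the fluoro member bears a fluorine atom there, and the 4-fluorophenyl member bears a benzene ring joined to C8 through one ring carbon, with a fluorine atom on the ring carbon para to that link. Each reactant is an unsaturated four-membered ring of one sulfur atom and three carbon atoms. The ring runs S7, C8, C9, C2 and closes through the bond from C2 to S7. C8 is the saturated ring carbon, with one hydrogen beside the changed group, and C9 and C2 share the ring double bond. In both members S7-C8 breaks. S7-C2 rises to a double bond, C9-C8 rises to a double bond, and C2-C9 drops to a single bond. The changed group thus stands directly on an atom of the breaking bond. Each product is an open-chain unsaturated thioaldehyde, with sulfur at one end of the chain S7, C2, C9, C8 and the changed group at the other, drawn trans to C2 across the double bond.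

No structure is optimised anew in the solvent model: the geometries are the gas-phase ones; the two barriers have the same kind of zero: the reactant at its lowest located minimum; which barrier is the lower is said only for gaps over 1.0 kcal/mol; the numbers compared are electronic energies at B3LYP-D3(BJ)/def2-SVP. The fluoro member comes to a barrier of 14.3 kcal/mol in the gas phase, the 4-fluorophenyl member to one of 14.0 kcal/mol; with 0.3 kcal/mol between the two, the barriers are too close to call. In a conductor-like polarizable continuum model of acetonitrile the calculation gives 14.0 kcal/mol for the fluoro member and 12.2 kcal/mol for the 4-fluorophenyl member; the 4-fluorophenyl member's is the lower by 1.8 kcal/mol. Going from the gas phase to the conductor-like model of acetonitrile, the barrier of the fluoro member moves by -0.3 kcal/mol, that of the 4-fluorophenyl member by -1.8 kcal/mol; the gap between the two, counted as the 4-fluorophenyl member's barrier less the fluoro member's, changes from -0.3 kcal/mol to -1.8 kcal/mol, by 1.5 kcal/mol. With 114 pairs of 91 reactions of this class counted, a gap moves by 0.4 kcal/mol in the median where a barrier moves by 1.2 kcal/mol (sizes alone), and by 0.9 kcal/mol or less in eight pairs of ten; 72 of the pairs have a gap that is called in the gas phase: in the conductor-like model of acetonitrile the order is kept in 67 of these, turned round in none and too close to call in 5; this pair is among those counted. With a further pair of the class in view, the estimate of the gap in the conductor-like model of acetonitrile is the gap in the gas phase, to within 0.9 kcal/mol in eight cases of ten; a single barrier is another matter: its median move, 1.2 kcal/mol, is at least twice the gap's, 0.4 kcal/mol; these numbers leave aside how near the continuum model comes to the truth. This pair's own move of the gap, 1.5 kcal/mol, lies beyond the 0.9 kcal/mol that covers eight cases of ten; too close to call in the gas phase, the pair's order is called in the conductor-like model of acetonitrile: the 4-fluorophenyl member has the lower barrier.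

How often such an estimate holds was counted on some computed cases of the class; for further cases it may hold less often.

With the geometries unchanged, a better level, ωB97M-V/def2-TZVP, gives gas-phase barriers of 20.7 kcal/mol for the fluoro member and 21.6 kcal/mol for the 4-fluorophenyl member. In acetonitrile, by the same solvent shifts as above, they become 20.4 kcal/mol for the fluoro member and 19.8 kcal/mol for the 4-fluorophenyl member, so there the two barriers are too close to rank.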